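`N#Cc1cccc([C:5]2=[CH:1][CH2:4][S:10](=O)(=O)[CH2:3][CH:6]=[CH:2]2)c1>>N#Cc1cccc(/[C:5]([CH:1]=[CH2:4])=[CH:2]/[CH:6]=[CH2:3])c1.O=[S:10]=O`

`CCO[C:5]1=[CH:1][CH2:4][S:10](=O)(=O)[CH2:3][CH:6]=[CH:2]1>>CCO/[C:5]([CH:1]=[CH2:4])=[CH:2]/[CH:6]=[CH2:3].O=[S:10]=O`

Each of the two reactions drawn here, read from left to right, is a cheletropic loss of sulfur dioxide from a 2,7-dihydrothiepine 1,1-dioxide to a hexa-1,3,5-triene whose middle double bond is cis along the chain.

The single change between the two structures is the group on C5: the 3-cyanophenyl member carries a benzene ring there, bonded through the ring carbon meta to the cyano group, and the ethoxy member carries an ethoxy group, bonded through its oxygen. The rest of the drawing is the same in both. Each reactant is a seven-membered ring of one sulfur atom and six carbon atoms. S10 bears two doubly bonded oxygens and is flanked by the methylene carbons C3 and C4. From C4 the ring runs through C1, C5, C2 and C6 back to C3, with double bonds at C1-C5 and C2-C6 and a single bond at C5-C2. In both members C4-S10 and C3-S10 break, and S10 leaves with its two oxygens. C4-C1 rises to a double bond, C5-C2 rises to a double bond, and C6-C3 rises to a double bond. C1-C5 drops to a single bond, and C2-C6 drops to a single bond. The varied group stands on neither C3 nor C4: C5 holds no bond that breaks, and it is separated from C4 by C1. C5 is a shared end of C1-C5 and C5-C2. The products are sulfur dioxide and an open chain running from C4 to C3, with the group on the inner carbon C5.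

The two barriers have the same kind of zero: the reactant at its lowest located minimum; all barriers here are electronic energies in the gas phase; both levels use one set of geometries, optimised at B3LYP-D3(BJ)/def2-SVP; two barriers that lie 1.0 kcal/mol or less apart count as too close to call.

At B3LYP/def2-SVP the calculation gives 18.6 kcal/mol for the 3-cyanophenyl member and 19.9 kcal/mol for the ethoxy member; the gap is 1.3 kcal/mol, and the lower barrier is the 3-cyanophenyl member's.

At B3LYP-D3(BJ)/def2-SVP the barrier is 20.2 kcal/mol for the 3-cyanophenyl member and 20.4 kcal/mol for the ethoxy member, a gap of 0.2 kcal/mol: too close to call.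

The change from B3LYP/def2-SVP to B3LYP-D3(BJ)/def2-SVP moves the 3-cyanophenyl member's barrier by +1.6 kcal/mol and the ethoxy member's by +0.5 kcal/mol; taken as the ethoxy member's barrier less the 3-cyanophenyl member's, the gap is +1.3 kcal/mol at B3LYP/def2-SVP and +0.2 kcal/mol at B3LYP-D3(BJ)/def2-SVP, a move of 1.1 kcal/mol.

Among 128 counted pairs that 92 reactions of the class form, the median size of a barrier's move is 1.6 kcal/mol, that of a gap's move 0.2 kcal/mol; 0.7 kcal/mol or less is the move of eight gaps in ten; where the gap is called at B3LYP/def2-SVP, in 60 pairs, the order holds at B3LYP-D3(BJ)/def2-SVP in 59, turns in none and is too close to call in 1; this pair is one of those counted.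

If a further pair of this class is in question, what the gap is at B3LYP/def2-SVP serves as the estimate at B3LYP-D3(BJ)/def2-SVP, and eight of ten stay within 0.7 kcal/mol of that; the barriers themselves move at least twice as far: 1.6 kcal/mol in the median against 0.2 kcal/mol; the 0.7 kcal/mol comes from the spread of the gaps' moves and says nothing of the error of either level.

With 1.1 kcal/mol, the move of this pair's gap lies beyond the allowance of 0.7 kcal/mol; the pair's order, called at B3LYP/def2-SVP, comes too close to call at B3LYP-D3(BJ)/def2-SVP.

How often such an estimate holds was counted on some computed cases of the class; for further cases it may hold less often.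

With the geometries unchanged, a better level, ωB97M-V/def2-TZVP, gives barriers of 37.3 kcal/mol for the 3-cyanophenyl member and 38.2 kcal/mol for the ethoxy member.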